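Which bonds have to be made and broken in `[H]/[N:1]=[C:3](\C=C)[CH:5]([C:6]#C)[NH2:8]>>[H]/[N:8]=[CH:5]/[C:3](C=C)([C:6]#C)[NH2:1]`, and how high is the barrier of this step?

Let us take them by their labels: C3-C6 and N1-H8 have to be made, and C5-C6 and N8-H8 have to be broken. A carbon-carbon bond forms, a hydrogen-nitrogen bond forms, a carbon-carbon bond breaks, a hydrogen-nitrogen bond breaks, a carbon-nitrogen single bond becomes a double bond and a carbon-nitrogen double bond becomes a single bond: this step and the other members of its class, steps that start from one molecule, taken from two public data sets and computed anew, share this pattern of bonds. The sorting looks at the changing bonds and at which of them share an atom, at nothing beyond in the molecule; the members hold up to 10 non-hydrogen atoms.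

Now the step itself. The reactant is one open-chain molecule, an imine. Its C3 carries a double bond to N1, a vinyl group and C5, and N1 carries one hydrogen. C5 carries one hydrogen, an amino group through N8 and an ethynyl group through C6, whose triple bond runs to the terminal carbon. H8 is one of the two hydrogens on N8. In the step the ethynyl group passes from C5 to C3, and H8 passes from N8 to N1. C5-N8 rises to a double bond and C3-N1 drops to a single bond. At the saddle point the reacting atoms, N1, C3, C5, C6, N8 and H8, form a ring of six atoms. The product is a new imine, with one hydrogen on C5 and one on N8, and C3 now bears the ethynyl group and an amino group through N1.

In this class one molecule passes through the saddle point; level, geometries and harmonic frequencies: B3LYP-D3(BJ)/def2-SVP, gas phase; both barriers count from the minimum at the reactant end of the path. The energy that vibrations keep at absolute zero, the zero-point energy, differs between starting point and saddle point: that difference is added to the electronic barrier. -2.2 kcal/mol: that is the correction of this step, whose barrier is 51.5 kcal/mol in electronic energy and 49.3 kcal/mol with zero-point energy. 39 of this class's steps give a median correction of -3.5 kcal/mol; their middle four fifths span -4.8 kcal/mol to -2.6 kcal/mol; the step told here lies over that range. For a further step of the class: its electronic barrier less 3.5 kcal/mol, margin 1.3 kcal/mol: enough in at least four of five counted steps. Applied here the rule yields 48.0 kcal/mol, the calculation 49.3 kcal/mol; that leaves 1.3 kcal/mol, which is inside the margin; the margin is the greater distance from the median to an end of the range, so a step past the end nearer the median may still fall inside it.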